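The exam question: in the reaction `C/[CH:7]=[C:2](/C)N.N[CH2:9][CH:6]=O>>C[C@@H:7]([CH:6]=O)[C@:2](C)(N)[CH2:9]N`, which bonds change, where does the transition state lie, how high is the barrier, and do the bonds change together or one after the other?

The answer begins at the reactant end, with the two partners as drawn. In `C/[CH:7]=[C:2](/C)N`, C2 and C7 are joined by a double bond. C2 carries a methyl group and an amino group, and C7 carries a methyl group and a hydrogen. In `N[CH2:9][CH:6]=O`, the methylene carbon C9 carries an amino group and is bonded to C6, the carbon of the aldehyde group.

Now compare the product end, `C[C@@H:7]([CH:6]=O)[C@:2](C)(N)[CH2:9]N`. There C7 is bonded to C6, C2 is bonded to C9, and C6 and C9 are no longer joined. So C9-C6 breaks, C6-C7 forms as a new bond, C9-C2 forms as a new bond, and C2-C7 drops to a single bond. Two bonds form and one breaks. The carbon-oxygen double bond of the aldehyde group stays on C6, and the two amino groups stay on C2 and C9. The product also has two stereocentres as drawn, at C2 and C7. In the calculation, the reacting atoms C2, C7, C6 and C9 form a ring of four atoms at the transition state.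

Following the path calls for two conventions. For the energies, what follows is electronic energy at B3LYP-D3(BJ)/def2-SVP in the gas phase wherever nothing else is named, with each barrier counted from the complex of the two partners. For the bonds, the charges are IAO charges and the bond orders are of Wiberg's kind, in the IAO basis.

The three pairs of atoms to watch are C9-C2, C6-C7 and C9-C6. Each pair has a length and a bond order at every point of the path. Start with a point on the climb. At 24% of the stretch of the path in which the bonds change the electronic energy at B3LYP-D3(BJ)/def2-SVP in the gas phase is 30.9 kcal/mol above the complex of the two partners, with C9-C2 at 2.80 Å (bond order 0.00), C6-C7 at 1.87 Å (0.48), C9-C6 at 1.59 Å (0.92).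

Next come the same three pairs at the top of the climb. Where does that top lie? The transition state lies at 51% of the stretch of the path in which the bonds change, and judged by how far the bond changes have come, the transition state is central.

How high is it? The calculation assigns the saddle point a barrier of 49.1 kcal/mol in electronic energy above the complex of the two partners at B3LYP-D3(BJ)/def2-SVP in the gas phase. Beside it stands a barrier of 54.9 kcal/mol in electronic energy above the complex of the two partners at ωB97M-V/def2-TZVP//B3LYP-D3(BJ)/def2-SVP in the gas phase.

What do the three pairs look like at the saddle point itself? At 51% of the stretch of the path in which the bonds change the electronic energy at B3LYP-D3(BJ)/def2-SVP in the gas phase is 49.1 kcal/mol above the complex of the two partners, with C9-C2 at 2.62 Å (bond order 0.15), C6-C7 at 1.57 Å (0.87), C9-C6 at 2.07 Å (0.50).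

At 51% of that stretch the path is not yet at its end: the energy there lies 55.3 kcal/mol above the minimum at the product end of the path. For the step as a whole the calculation finds a reaction energy in electronic energy between the minima at the two ends of the path at B3LYP-D3(BJ)/def2-SVP in the gas phase that comes to -6.2 kcal/mol.

Which leaves the last part of the exam question: do the bonds change together or one after the other? Along the path C6-C7 changes before C9-C6, and along the path C9-C2 lags behind C6-C7. Bond by bond, C6-C7 reaches half of its change at 25% of the stretch of the path in which the bonds change, C9-C6 reaches half of its change at 52% of that stretch, and C9-C2 reaches half of its change at 72% of that stretch.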